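`c1(F)ccc[c:4](c1)[NH:6][C:1](=[O:7])[N:3]1[C@H:5](c2c(cccc2)C[CH2:2]1)CC(O)=O`

Start with the rings. A benzene ring shares one edge with a second ring that holds N3, and together they make a tetrahydroisoquinoline; a separate fluorinated benzene ring sits on N6, and the urea carbon C1 joins N3 to N6. This is a tetrahydroisoquinoline urea: `c1(F)ccc[c:4](c1)[NH:6][C:1](=[O:7])[N:3]1[C@H:5](c2c(cccc2)C[CH2:2]1)CC(O)=O`. Ring carbon C5 carries the acetic acid arm, while C2 is a plain methylene. The moving part is C1-N3, the link from the urea carbon to the ring nitrogen. What happens to it? No bond forms or breaks: this is a rotation about the carbon-nitrogen bond of a urea. C5 and C2 trade places: C5 is on the side of O7 in the form it leaves, C2 in the form it reaches. The source of both energies and geometries is OrbMol v2, which is a neural network potential.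

The forecaster saw the drawing, the type of step and a note on the start, and no number. It reasoned that N3 shared its lone pair with a carbonyl that also took donation from N6, which put the intrinsic barrier below that of an amide. At the saddle point, it thought, N3 would pyramidalise and its lone pair would leave the pi system of the carbonyl, stretching the axis. It judged the start the better end: branched C5 lay beside O7, on the less crowded side, and the acid hydroxyl could reach back to donate a strong hydrogen bond to that basic oxygen. At the end, C5 would crowd the aryl-bearing N6, and the hydrogen on N6 could reach the acid carbonyl only as a weaker compensation, which placed the end above the start. The twist would also strain or partly lose the hydrogen bond of the start, and C5 would add crowding, pushing the barrier a little above the intrinsic value.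

Now turn to the calculation. Just one of the two paths over the top was calculated. Where do the energies stand? The measure is gas-phase electronic energy, from the starting form. The path makes a climb of 7.4 kcal/mol to the saddle point. The barrier rests on a single initial conformer. For the barrier the guess was 13.5 kcal/mol, 6.1 kcal/mol too high. The second minimum sits 1.1 kcal/mol below the first, which leaves a barrier of 8.5 kcal/mol for the way back. On end minus start the forecaster gave 3.5 kcal/mol, which is 4.6 kcal/mol too high. OrbMol v2 was trained to match ωB97M-V/def2-TZVPD.

How do the two ring carbons swing? In the form it leaves the torsion angle O7-C1-N3-C2 is about 155°, at the saddle point 70°, in the form it reaches about -10°. In the form it leaves the dihedral angle O7-C1-N3-C5 is about -5°, at the saddle point -60°, in the form it reaches about -170°. At the saddle point both groups on N3 lean toward O7, one on each face of the carbonyl plane. What does N3 do meanwhile? The angle sum at N3 reads about 340° in the transition structure, against 356° in the form it leaves and 357° in the form it reaches. And the rest of the urea? At the transition state C1-N6 comes to 1.36 Å; it is 1.38 Å in the form it leaves and 1.38 Å in the form it reaches. C1-O7 is 1.22 Å in the form it leaves, 1.21 Å at the saddle point and 1.22 Å in the form it reaches. The tilt about C1-N6, counted from flat, keeps the value about 0° from start to end. Finish on the axis itself. C1-N3 passes from 1.38 Å in the form it leaves to 1.43 Å at the transition state and to 1.38 Å in the form it reaches. On the axis at the transition state the forecaster gave 1.45 Å, which is 0.02 Å too long.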